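How high is the barrier of the step `[CH3:7][OH:5].C[C:4](C)=[N:8]CC#N>>[CH2:7]=[O:5].C[CH:4](C)[NH:8]CC#N`, and what does its transition state look like?

On seeing the structures, the forecaster pictured one concerted passage through a cyclic transition state. As drawn, from left to right, this step is an uncatalysed transfer of two hydrogens from an alcohol to an imine. Partner A is `[CH3:7][OH:5]`, which bears H5, O5, C7 and H7, and partner B is `C[C:4](C)=[N:8]CC#N`, which bears C4 and N8. As drawn, H7-C7 breaks, H7-C4 forms, O5-H5 breaks and H5-N8 forms, while C7-O5 rises to a double bond and C4-N8 drops to a single bond. C4 carries two methyl groups, and N8 carries a methylene group that ends in a cyano group.

The forecaster reasoned that H7 would leave C7 as a hydride-like hydrogen while H5 would leave O5 as a proton. It thought that the two methyl groups would make C4 more electron rich and somewhat hindered, and it argued that this would raise the cost of delivering H7. It also reasoned that the cyano group would pull electron density from N8, so that N8 would be a weaker proton acceptor. The forecaster judged that partner A would be a poor hydride donor, and it thought that the hydroxyl proton would be only modestly acidic. The forecaster concluded that so much bond reorganization at once between neutral molecules would push the barrier up, with no metal or acid catalyst to ease it. The forecaster assumed that the step would be close to neutral in energy, so H7 should sit about midway between C7 and C4. It expected H7-C7 to be slightly shorter than H7-C4. The forecaster concluded that the transition state would be central.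

Now to the calculation. Unless something else is named, an energy here is an electronic energy at ωB97M-V/def2-TZVP on geometries from B3LYP-D3(BJ)/def2-SVP in the gas phase, and a barrier is counted from the separated molecules. The transition state is a saddle point with a single imaginary frequency of 1055i cm-1. Between the frontier orbitals of the two partners, the gap from the HOMO of partner A to the LUMO of partner B at B3LYP-D3(BJ)/def2-SVP, 6.7 eV, is smaller than the gap from the HOMO of partner B to the LUMO of partner A at B3LYP-D3(BJ)/def2-SVP, 8.5 eV. Each partner pays to reach the geometry of the transition state, and the electronic distortion energy of partner A at B3LYP-D3(BJ)/def2-SVP in the gas phase, 62.1 kcal/mol, is larger than that of partner B, 11.5 kcal/mol. Against that cost stands an electronic interaction energy of -54.8 kcal/mol between the two distorted partners at the transition state at B3LYP-D3(BJ)/def2-SVP in the gas phase. The 62.1 kcal/mol of electronic energy to distort partner A, the 11.5 kcal/mol of electronic energy to distort partner B and the electronic interaction energy of -54.8 kcal/mol between them add up to the barrier of 18.8 kcal/mol in electronic energy above the separated molecules at B3LYP-D3(BJ)/def2-SVP in the gas phase. The barrier that the question asks for is a barrier of 30.2 kcal/mol in electronic energy above the separated molecules at ωB97M-V/def2-TZVP//B3LYP-D3(BJ)/def2-SVP in the gas phase. The blind forecast of 39.0 kcal/mol for the barrier in electronic energy above the separated molecules at ωB97M-V/def2-TZVP//B3LYP-D3(BJ)/def2-SVP in the gas phase was 8.8 kcal/mol too high.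

The geometry comes next, starting with the hydrogen that passes between the two carbons. The path opens with H7-C7 measuring 1.11 Å at the reactant end of the path, and the optimised structure has H7-C7 measuring 1.28 Å at the transition state. The forecast of 1.33 Å for H7-C7 was 0.05 Å too long, which counts as a hit. On the side of C4, the path closes with H7-C4 measuring 1.11 Å at the product end of the path, and the saddle point has H7-C4 measuring 1.52 Å at the transition state. The forecast of 1.40 Å for H7-C4 was 0.12 Å too short. The other hydrogen, H5, is held at the saddle point with O5-H5 measuring 1.36 Å and H5-N8 measuring 1.14 Å.

For the look of the transition state, the measure is bond order, and the charges are IAO charges and the bond orders are of Wiberg's kind, in the IAO basis, at B3LYP-D3(BJ)/def2-SVP. The bond order of H7-C4 at the transition state, 0.33, is smaller than that of H5-N8, 0.61, and the bond order of O5-H5 at the transition state, 0.29, is smaller than that of H7-C7, 0.60. Between the two carbons, H7-C7 stands at 38% of its change in bond order at the transition state, and H7-C4 stands at 35% of its change in bond order. Between oxygen and nitrogen, O5-H5 stands at 66% of its change in bond order, and H5-N8 stands at 65% of its change in bond order. The four forming and breaking bonds have made 51% of their change in bond order on average. The blind forecast that the transition state would be central holds: the transition state is central.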